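What do the structures of this step tell me, bond by bond, and what number does the step come to?

Start with the groups that sit on or next to the reacting atoms, as the drawing has them: `Fc1ccccc1/[C:3]([CH3:8])=[CH:1]/[CH:4]=[O:5]>>Fc1ccccc1[C:3](=[CH2:8])/[CH:1]=[CH:4]\[OH:5]`.

The step drawn here, read from left to right, is a [1,5] sigmatropic shift of hydrogen from a methyl group, cis to the carbonyl group, to the oxygen of an enone or enal, giving a dienol.

Let us put the labels on that. The methyl carbon is C8, and H8 is the one of its three hydrogens that changes partner. The methyl group stands on C3. C3 also bears a phenyl ring, and a fluorine stands on the ring carbon next to the one bonded to C3. The carbonyl oxygen is O5, and its carbon, C4, bears a hydrogen of its own, which makes the carbonyl group an aldehyde group. C1 bears one hydrogen. The reacting atoms run in one line: H8, C8, C3, C1, C4, O5.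

On the right stands the dienol, one molecule as on the left and an isomer of the enal. The H8-C8 bond breaks, and the H8-O5 bond forms, giving a hydroxyl group at O5. In the drawing, C8-C3 rises to a double bond, which leaves C8 as a methylene end, and C3-C1 drops to a single bond. C1-C4 rises to a double bond, and C4-O5 drops to a single bond. Across C1-C4, O5 and C3 stand cis as drawn.

Each reaction energy is the difference between the reactant and the product, each at its lowest located minimum: what the product side has, less what the reactant side has; the class is one in which one molecule becomes another; geometries, harmonic frequencies and energies are all computed at B3LYP-D3(BJ)/def2-SVP in the gas phase. A correction of +0.8 kcal/mol leads from this step's reaction energy of 9.2 kcal/mol in electronic energy to 10.0 kcal/mol with zero-point energy. The correction is a change in zero-point energy, the energy that every vibration keeps even at absolute zero: as many molecules leave as entered, and what changes is how stiff the vibrations are. Leaving the class aside and counting all 14,077 computed steps in which one molecule becomes another, none larger than 26 non-hydrogen atoms, around a median of 0.0 kcal/mol, four in five of the corrections lie from -0.9 kcal/mol to +1.8 kcal/mol; a step of an unknown class can go by its electronic reaction energy alone, give or take 1.8 kcal/mol. For the 153 steps counted in this class alone the correction has a median of +0.8 kcal/mol and spans +0.5 kcal/mol to +1.0 kcal/mol in four cases of five; this step's own correction lies inside that range. On a further step of the class the estimate of the reaction energy with zero-point energy is its electronic reaction energy plus 0.8 kcal/mol, give or take 0.3 kcal/mol, as far as that range reaches from the median; what the margin covers is the correction's spread, not the error of a reaction energy. Here the rule by the count of molecules leaves 9.2 kcal/mol as it stands, and the calculation gives 10.0 kcal/mol: a gap of 0.8 kcal/mol, inside that rule's margin of 1.8 kcal/mol. The class's rule on this step: 9.2 kcal/mol plus 0.8 kcal/mol gives 10.0 kcal/mol, which is the computed value to the tenth; the nearer estimate is the class's.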